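`C/[N:3]=[NH+:1]/[CH2-:7].C=[C:6]1C[NH:5]1`

Three bonds carry the change in this case: C7-N5 forms, N3-C6 forms, and N5-C6 breaks. The two partners are `C/[N:3]=[NH+:1]/[CH2-:7]`, a three-atom chain in which the methylene end C7 bears a formal negative charge and the central N1 a formal positive one, and `C=[C:6]1C[NH:5]1`, a three-membered ring that holds N5 and C6, with a methylene group attached to C6 by a double bond outside the ring. The product is `C=[C:6]1C[NH:5][CH2:7][NH:1][N:3]1C`. Reading the labels around it, N5 is now bonded to C7 and C6 is now bonded to N3, while N5 and C6 are linked only through the ring carbon between them. The three-membered ring has thus been opened and the chain C7, N1, N3 has been inserted into it, which gives a six-membered ring. The reacting atoms C7, N1, N3, C6 and N5 form a ring of five atoms at the transition state.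

The drawn structures leave several matters open. Where along the path does the transition state lie? How high is it? Do the two new bonds change together or one after the other, and where does the opening of the small ring stand relative to them?

Two conventions are needed for what comes next. Throughout, bond orders are Wiberg bond orders in the IAO basis. As for the energies, energies are given in electronic energy at B3LYP-D3(BJ)/def2-SVP in the gas phase, unless something else is named, and a barrier is counted from the complex of the two partners.

The place to look at is the top of the profile, and there the two new contacts and the ring bond of the three-membered ring. The calculation gives the following state of the molecule: 26% into the stretch of the path in which the bonds change, the electronic energy at B3LYP-D3(BJ)/def2-SVP in the gas phase stands at 30.7 kcal/mol above the complex of the two partners; C7-N5 is 1.85 Å long (bond order 0.51), N3-C6 is 2.23 Å long (0.25), N5-C6 is 1.44 Å long (0.96). This point is the saddle point itself, as the transition state comes at 26% of the stretch of the path in which the bonds change. The climb comes out in the calculation as a 30.7 kcal/mol barrier in electronic energy above the complex of the two partners at B3LYP-D3(BJ)/def2-SVP in the gas phase, and on the same geometries as a 32.7 kcal/mol barrier in electronic energy above the complex of the two partners at ωB97M-V/def2-TZVP//B3LYP-D3(BJ)/def2-SVP in the gas phase.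

On the sequence of the two new bonds the calculation is explicit: along the path N3-C6 lags behind C7-N5. For the ring bond, along the path N5-C6 lags behind C7-N5.

What remains to be looked at lies beyond the saddle point, on the product side: the state of the second new bond, and of the bond of the small ring that has to open. According to the calculation, 75% into the stretch of the path in which the bonds change, the electronic energy at B3LYP-D3(BJ)/def2-SVP in the gas phase stands at -20.4 kcal/mol above the complex of the two partners; C7-N5 is 1.44 Å long (bond order 0.99), N3-C6 is 1.57 Å long (0.93), N5-C6 is 1.95 Å long (0.18).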